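`O=C(C(F)(F)F)[C:8]#[N+:1][S-:2].CO[C@H](C)[CH:4]=[O:3]`

Bonds to make: C8-C4 and S2-O3, with none broken outright, in `O=C(C(F)(F)F)[C:8]#[N+:1][S-:2].CO[C@H](C)[CH:4]=[O:3]>>CO[C@H](C)[C@H:4]1[C:8](C(=O)C(F)(F)F)=[N:1][S:2][O:3]1`.

As drawn, from left to right, this step is a 1,3-dipolar cycloaddition of a nitrile sulfide to a carbonyl group. This way round is one of two ways in which these two partners could add; calculation alone does not settle which way such partners take in an experiment.

The nitrile sulfide `O=C([C:8]#[N+:1][S-:2])C(F)(F)F` brings a chain of three reacting atoms: C8, N1 and S2. C8 is triple-bonded to N1, N1 carries the formal plus charge, and S2, at the end of the chain, carries the formal minus charge. C8 also bears a trifluoroacetyl group: a ketone carbonyl carbon bonded directly to C8, with a trifluoromethyl group on its other side. The aldehyde `CO[C@H](C)[CH:4]=[O:3]` brings the double bond C4-O3. C4 bears a hydrogen and a stereogenic carbon that holds a methoxy group and a methyl group, and O3 is bonded to C4 alone.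

The new bond C8-C4 joins the carbon end of the chain to the aldehyde carbon, and the new bond S2-O3 joins the sulfur end to the aldehyde oxygen. C4-O3 drops to a single bond, and C8-N1, drawn triple in the reactant, is drawn double in the product. The product `CO[C@H](C)[C@@H:4]1[O:3][S:2][N:1]=[C:8]1C(=O)C(F)(F)F` has a new five-membered ring of C4, C8, N1, S2 and O3 and carries no formal charges. C4 is now a stereocentre, drawn with one configuration.

Barriers from the separated molecules, in electronic energy, in the gas phase, on geometries optimised at B3LYP-D3(BJ)/def2-SVP. From B3LYP-D3(BJ)/def2-SVP to B3LYP-D3(BJ)/def2-TZVP this step's barrier goes from 5.7 kcal/mol to 11.3 kcal/mol: by +5.6 kcal/mol. In its class the 52 steps computed alike have a median move of +3.3 kcal/mol; eight of ten moves range from +2.4 kcal/mol to +4.2 kcal/mol: this step lies over the upper end of that span. Take the barrier at B3LYP-D3(BJ)/def2-SVP of a next step computed alike and add the median of its class; the barrier at B3LYP-D3(BJ)/def2-TZVP should lie within 0.9 kcal/mol of that: of the steps counted, eight of ten or more bear that out. Taken as it is, this step's barrier at B3LYP-D3(BJ)/def2-SVP misses the one at B3LYP-D3(BJ)/def2-TZVP by 5.6 kcal/mol; with the median added the sum reads 9.0 kcal/mol and misses by 2.3 kcal/mol: outside the allowance. This step does not belong to the 52 steps counted.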